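As a synthetic chemist, I start with what sits on the atoms that have to react. The diazo compound `C[CH:1]=[N+:5]=[N-:8]` carries a methyl group on C1, the carbon bonded to N5, and N8 is the terminal nitrogen. The alkene `C/[CH:9]=[CH:6]/CO` has a methyl group on C9 and a hydroxymethyl group on C6. The product is `C[C@@H:1]1[N:5]=[N:8][C@@H:9](C)[CH:6]1CO`, with the methyl groups still on C1 and C9 and the hydroxymethyl group still on C6. Reading across the drawing, C1-C6 forms and N8-C9 forms, closing a five-membered ring of C1, N5, N8, C9 and C6. C1-N5 and C6-C9 each drop to a single bond.

As drawn, from left to right, this step is a 1,3-dipolar cycloaddition of a diazo compound to an alkene.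

Two questions are open. How high is the barrier to this ring closure, and how far does that number differ from level to level? The saddle point and the minima on both sides were optimised at B3LYP-D3(BJ)/def2-SVP, and every other level here is a single point on those structures. The level is B3LYP-D3(BJ)/def2-SVP in the gas phase, the energies are given in electronic energy and a barrier is counted from the separated molecules, unless something else is named. On those structures, the calculation gives an 11.9 kcal/mol barrier in electronic energy above the separated molecules at B3LYP-D3(BJ)/def2-SVP in the gas phase. Across the whole step, the reaction comes out with a reaction energy of -34.9 kcal/mol in electronic energy between the separate, relaxed molecules of the two sides at B3LYP-D3(BJ)/def2-SVP in the gas phase.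

Now the other levels, starting with the basis set. Changing it brings an 11.0 kcal/mol barrier in electronic energy above the separated molecules at B3LYP-D3(BJ)/6-31G(d)//B3LYP-D3(BJ)/def2-SVP in the gas phase. For the two sides of the step, the same single point has a reaction energy of -38.4 kcal/mol in electronic energy between the separate, relaxed molecules of the two sides at B3LYP-D3(BJ)/6-31G(d)//B3LYP-D3(BJ)/def2-SVP in the gas phase. Set against B3LYP-D3(BJ)/def2-SVP, B3LYP-D3(BJ)/6-31G(d)//B3LYP-D3(BJ)/def2-SVP moves the barrier, counted from the separated molecules, by 0.9 kcal/mol: the two values count as about the same; both barriers are in electronic energy in the gas phase.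

Staying with that basis set, the next single point brings a 19.4 kcal/mol barrier in electronic energy above the separated molecules at B3LYP/6-31G(d)//B3LYP-D3(BJ)/def2-SVP in the gas phase. Its figure for the whole step is a reaction energy of -30.3 kcal/mol in electronic energy between the separate, relaxed molecules of the two sides at B3LYP/6-31G(d)//B3LYP-D3(BJ)/def2-SVP in the gas phase. Set against B3LYP-D3(BJ)/def2-SVP, B3LYP/6-31G(d)//B3LYP-D3(BJ)/def2-SVP raises the barrier, counted from the separated molecules, by 7.5 kcal/mol; both barriers are in electronic energy in the gas phase.

Returning to the basis set of the geometry, another functional gives an 11.7 kcal/mol barrier in electronic energy above the separated molecules at PBE0-D3(BJ)/def2-SVP//B3LYP-D3(BJ)/def2-SVP in the gas phase. The whole step there comes out with a reaction energy of -42.7 kcal/mol in electronic energy between the separate, relaxed molecules of the two sides at PBE0-D3(BJ)/def2-SVP//B3LYP-D3(BJ)/def2-SVP in the gas phase. Set against B3LYP-D3(BJ)/def2-SVP, PBE0-D3(BJ)/def2-SVP//B3LYP-D3(BJ)/def2-SVP moves the barrier, counted from the separated molecules, by 0.2 kcal/mol: the two values count as about the same; both barriers are in electronic energy in the gas phase.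

A final single point, with its own functional and its own basis set, gives a 16.0 kcal/mol barrier in electronic energy above the separated molecules at ωB97M-V/def2-TZVP//B3LYP-D3(BJ)/def2-SVP in the gas phase. For the whole step it has a reaction energy of -41.0 kcal/mol in electronic energy between the separate, relaxed molecules of the two sides at ωB97M-V/def2-TZVP//B3LYP-D3(BJ)/def2-SVP in the gas phase. Set against B3LYP-D3(BJ)/def2-SVP, ωB97M-V/def2-TZVP//B3LYP-D3(BJ)/def2-SVP raises the barrier, counted from the separated molecules, by 4.1 kcal/mol; both barriers are in electronic energy in the gas phase.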